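The labelled reaction `C[C:8](=O)[O:3][N-:9][C:7](=[O:4])[CH2:5]c1ccc(C#N)cc1>>C[C:8](=O)[O-:3].N#Cc1ccc([CH2:5][N:9]=[C:7]=[O:4])cc1` starts from an anion with its formal negative charge on N9. That nitrogen has two neighbours: O3, which is bonded to the acetyl carbon C8, and the carbonyl carbon C7, which bears O4. Next to C7 stands the methylene carbon C5, and C5 carries a benzene ring with a cyano group at the opposite ring position. Read from left to right, the drawing requires three bond changes: C5-N9 forms, C5-C7 breaks and N9-O3 breaks. In the organic product, C7 stands between N9 and O4, and C7-N9 rises to a double bond. O3 departs with C8 and carries the negative charge of the second product.

Two questions are open. How high is the saddle point between the two sides? And what does a number for that height count, and from where?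

The step drawn here, read from left to right, is a Lossen rearrangement of an O-acyl hydroxamate anion to an isocyanate and a carboxylate ion. Unless something else is named, an energy here is an electronic energy at ωB97M-V/def2-TZVP on geometries from B3LYP-D3(BJ)/ma-def2-SVP (with p functions on hydrogen) in a conductor-like polarizable continuum model of water, and a barrier is counted from the reactant at its lowest located minimum; the geometries were optimised in that medium too. For the saddle point, the calculation finds a 31.6 kcal/mol barrier in electronic energy above the reactant at its lowest located minimum at ωB97M-V/def2-TZVP//B3LYP-D3(BJ)/ma-def2-SVP (with p functions on hydrogen) in a conductor-like polarizable continuum model of water. This bare electronic energy opens the sequence of kinds of energy.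

With the zero-point term included, the step has a 28.7 kcal/mol barrier in electronic energy with zero-point energy above the reactant at its lowest located minimum at ωB97M-V/def2-TZVP//B3LYP-D3(BJ)/ma-def2-SVP (with p functions on hydrogen) in a conductor-like polarizable continuum model of water. Going from electronic energy to electronic energy with zero-point energy at B3LYP-D3(BJ)/ma-def2-SVP (with p functions on hydrogen) in a conductor-like polarizable continuum model of water lowers the barrier, counted from the reactant at its lowest located minimum, by 2.9 kcal/mol. Enthalpy is the next kind, and the saddle point then stands at a 29.3 kcal/mol barrier in enthalpy above the reactant at its lowest located minimum at ωB97M-V/def2-TZVP//B3LYP-D3(BJ)/ma-def2-SVP (with p functions on hydrogen) in a conductor-like polarizable continuum model of water. Going from electronic energy to enthalpy at B3LYP-D3(BJ)/ma-def2-SVP (with p functions on hydrogen) in a conductor-like polarizable continuum model of water lowers the barrier, counted from the reactant at its lowest located minimum, by 2.3 kcal/mol. The harmonic treatment of free energy yields a 27.4 kcal/mol barrier in free energy (harmonic, 1 atm) above the reactant at its lowest located minimum at ωB97M-V/def2-TZVP//B3LYP-D3(BJ)/ma-def2-SVP (with p functions on hydrogen) in a conductor-like polarizable continuum model of water. Going from electronic energy to free energy (harmonic, 1 atm) at B3LYP-D3(BJ)/ma-def2-SVP (with p functions on hydrogen) in a conductor-like polarizable continuum model of water lowers the barrier, counted from the reactant at its lowest located minimum, by 4.2 kcal/mol. Treating the low modes after Grimme yields a 27.8 kcal/mol barrier in free energy (low modes after Grimme, 1 atm) above the reactant at its lowest located minimum at ωB97M-V/def2-TZVP//B3LYP-D3(BJ)/ma-def2-SVP (with p functions on hydrogen) in a conductor-like polarizable continuum model of water. Going from electronic energy to free energy (low modes after Grimme, 1 atm) at B3LYP-D3(BJ)/ma-def2-SVP (with p functions on hydrogen) in a conductor-like polarizable continuum model of water lowers the barrier, counted from the reactant at its lowest located minimum, by 3.8 kcal/mol.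

One choice remains within free energy. The standard state of a dissolved species is the reference concentration or pressure at which its free energy is quoted. The two free energies so far use a pressure as their reference, and the next two use a concentration. Referred to that concentration, the harmonic treatment comes to a 27.4 kcal/mol barrier in free energy (harmonic, 1 M) above the reactant at its lowest located minimum at ωB97M-V/def2-TZVP//B3LYP-D3(BJ)/ma-def2-SVP (with p functions on hydrogen) in a conductor-like polarizable continuum model of water, and the low-mode treatment comes to a 27.8 kcal/mol barrier in free energy (low modes after Grimme, 1 M) above the reactant at its lowest located minimum at ωB97M-V/def2-TZVP//B3LYP-D3(BJ)/ma-def2-SVP (with p functions on hydrogen) in a conductor-like polarizable continuum model of water.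

Where does the count begin? Up to here, all the barriers have shared one zero. The path itself ends in a minimum of its own on the reactant side, and the count from there arrives at a 31.3 kcal/mol barrier in electronic energy above the minimum at the reactant end of the path at ωB97M-V/def2-TZVP//B3LYP-D3(BJ)/ma-def2-SVP (with p functions on hydrogen) in a conductor-like polarizable continuum model of water.

Where does the step lead? The calculation reaches a reaction energy in electronic energy between the minima at the two ends of the path at B3LYP-D3(BJ)/ma-def2-SVP (with p functions on hydrogen) in a conductor-like polarizable continuum model of water that comes to -31.4 kcal/mol. The path closes with a reaction energy in electronic energy between the minima at the two ends of the path at ωB97M-V/def2-TZVP//B3LYP-D3(BJ)/ma-def2-SVP (with p functions on hydrogen) in a conductor-like polarizable continuum model of water that comes to -26.5 kcal/mol.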